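`COc1ccccc1[C:2]1=[C:7](Cl)[C@@H:6]2CC[C@H:5]1[C:8]2=[O:1]`

C6-C8 and C5-C8 are the two bonds that have to break: `COc1ccccc1[C:2]1=[C:7](Cl)[C@@H:6]2CC[C@H:5]1[C:8]2=[O:1]>>COc1ccccc1[C:2]1=[CH:5]CC[CH:6]=[C:7]1Cl.[C-:8]#[O+:1]`.

The step drawn here, read from left to right, is a cheletropic loss of carbon monoxide from a cyclic ketone to a diene.

What is the molecule on the left? It is a bridged bicyclic ketone. Its six-membered carbon ring runs from C2 through C7, C6, two methylene groups and C5 back to C2, with a double bond between C2 and C7. C8, the carbonyl carbon, spans C5 and C6 as a bridge of one atom and is doubly bonded to O1. C5 and C6 are the two bridgeheads.

What stands on the right? Two molecules do. One is carbon monoxide, built from C8 and O1, with a formal negative charge on C8 and a formal positive charge on O1. The other is the diene, a single ring of six carbon atoms.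

Which bonds are new on the right, and between which atoms? No two atoms that start apart become bonded. The change lies in the multiple bonds as drawn: C6-C7 rises to a double bond, C2-C5 rises to a double bond, and C8-O1 rises to a triple bond. C7-C2 drops to a single bond.

What sits at the reacting atoms? C2 carries an ortho-methoxyphenyl group and C7 a chlorine atom. C5 and C6 each carry one hydrogen atom. In the diene, C5 and C6 are the two ends of the conjugated chain of four carbons, and C2 and C7 are its inner atoms.

The level is B3LYP-D3(BJ)/def2-SVP in the gas phase, for geometries and harmonic frequencies too; both reaction energies are differences between the separate, relaxed molecules of the two sides, product side less reactant side; the class is one in which one molecule becomes two.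

For this step the calculation gives a reaction energy of 13.8 kcal/mol in electronic energy and of 9.4 kcal/mol with zero-point energy: its correction is -4.4 kcal/mol.

Every vibration keeps some energy even at absolute zero, its zero-point energy; where one molecule splits, some of its vibrations turn into translation and rotation of the two parts, which takes from the product side's zero-point energy.

Over 8,144 computed steps of every class in which one molecule becomes two (up to 24 non-hydrogen atoms), the middle one of the corrections is -3.8 kcal/mol; four in five stay between -5.0 kcal/mol and -2.4 kcal/mol; for any such step of a class not counted here: take 3.8 kcal/mol off its electronic reaction energy; margin 1.4 kcal/mol.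

-4.1 kcal/mol is the median correction of 454 counted steps of this one class; four in five of them lie from -4.3 kcal/mol to -3.8 kcal/mol; this step's own correction lies under that range.

The reaction energy with zero-point energy of a further step of this class is estimated by its electronic reaction energy less 4.1 kcal/mol, the margin being 0.3 kcal/mol, that range's farthest reach from its median; the two margins come from how far the corrections scatter; the error of the level itself is in neither.

On this step the coarser rule gives 10.0 kcal/mol against 9.4 kcal/mol computed: 0.6 kcal/mol apart, inside the coarser rule's margin of 1.4 kcal/mol.

With the class known, 13.8 kcal/mol less 4.1 kcal/mol comes to 9.7 kcal/mol, which leaves 0.3 kcal/mol to the computed 9.4 kcal/mol, inside the class's margin of 0.3 kcal/mol; here the class's rule comes nearer; since the class's margin is the longer side of the class's range, a step beyond the end nearer the median can still lie inside that margin.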